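How far does the barrier of this step move between two kinds of calculation, and what should I allow for on a next step of its class?

Begin with the groups at the reacting atoms in the reaction as drawn: `Br[C:6]#[N+:7][O-:3].CO/[CH:1]=[CH:9]/[N+](=O)[O-]>>CO[C@H:1]1[C:6](Br)=[N:7][O:3][C@@H:9]1[N+](=O)[O-]`. The step drawn here, read from left to right, is a 1,3-dipolar cycloaddition of a nitrile oxide to an alkene.

Take the molecule on the left, `[O-:3][N+:7]#[C:6]Br`. Its chain runs from O3 through N7 to C6, and a bromine atom sits on C6. O3 carries a formal negative charge, N7 carries a formal positive charge, and C6-N7 is drawn as a triple bond.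

The other molecule, `CO/[CH:1]=[CH:9]/[N+](=O)[O-]`, has two carbons joined by the double bond C1-C9, and each of them carries one hydrogen. A methoxy group sits on C1, joined through its oxygen, and a nitro group sits on C9, joined through its nitrogen. These two groups are drawn on opposite sides of the double bond. Neither group carries a reacting atom, and the nitro group has the same formal charges on both sides of the arrow.

Two bonds form, both between the molecules. The new bond C6-C1 forms at the carbon with the methoxy group, and the new bond O3-C9 forms at the carbon with the nitro group. C1-C9 drops to a single bond, and C6-N7 is drawn as a double bond in the product.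

That product, `CO[C@H:1]1[C:6](Br)=[N:7][O:3][C@@H:9]1[N+](=O)[O-]`, holds a new five-membered ring made of C1, C6, N7, O3 and C9. In this ring C6 bears the bromine, C1 the methoxy group and C9 the nitro group, with C1 and C9 drawn as stereocentres, and N7 and O3 bear no formal charge.

Both barriers are electronic energies in the gas phase, counted from the separated molecules, on geometries from B3LYP-D3(BJ)/def2-SVP. This step's barrier reads 10.1 kcal/mol at B3LYP-D3(BJ)/def2-SVP and 12.5 kcal/mol at B3LYP-D3(BJ)/def2-TZVP, a move by +2.4 kcal/mol. Its class, 1,453 steps computed alike, has a median of +2.9 kcal/mol for that change, with eight of ten from +2.1 kcal/mol to +4.0 kcal/mol: this step lies inside that span. A next step of this class computed alike: its barrier at B3LYP-D3(BJ)/def2-SVP plus the class's median, give or take 1.1 kcal/mol, is what to expect at B3LYP-D3(BJ)/def2-TZVP: it held in eight of ten or more of these steps. On this step itself 10.1 kcal/mol with the median added gives 13.0 kcal/mol, 0.5 kcal/mol from the 12.5 kcal/mol at B3LYP-D3(BJ)/def2-TZVP: within that allowance.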